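The reactant end of the path is the ether `[CH2:4]=[C:1](C)[O:5][CH2:8]/[CH:3]=[CH:6]/c1cccc(F)c1`, with every bond as drawn. The atom O5 is bonded to two carbons, C1 and C8. C1 carries a methyl group and is double-bonded to the methylene end C4. C8 is a methylene group attached to C3, and C3 is double-bonded to C6, which bears a benzene ring with one fluorine atom in the meta position. The atoms C4, C1, O5, C8, C3 and C6 make up an open chain with C4 and C6 at its two ends. With these labels, the step as drawn is `C[C:1](=[CH2:4])[O:5][CH2:8]/[CH:3]=[CH:6]/c1cccc(F)c1>>C[C:1]([CH2:4][C@@H:6](c1cccc(F)c1)[CH:3]=[CH2:8])=[O:5]`. As drawn, from left to right, this step is a Claisen-type [3,3]-sigmatropic rearrangement of an allyl vinyl or allyl aryl ether, sulfide or amine. Reading the two sides against each other, C4-C6 forms and O5-C8 breaks. C1-O5 rises to a double bond, and C8-C3 rises to a double bond. C4-C1 drops to a single bond, and C3-C6 drops to a single bond. C6 ends up carrying the ring, C3 and C4, and the ketone `[CH2:8]=[CH:3][C@@H:6]([CH2:4][C:1](C)=[O:5])c1cccc(F)c1` has a vinyl group built from C3 and C8. Two matters stand open: the place of the transition state on the path, and the sequence in which the bonds change.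

For what comes next, by bond order is meant the Wiberg bond order in the IAO basis, by charge the IAO charge. The setting, unless another is named: electronic energy, B3LYP-D3(BJ)/def2-SVP, the gas phase, with a barrier measured from the minimum at the reactant end of the path. The bonds to watch are C4-C6 and O5-C8. The point at 1% of the stretch of the path in which the bonds change has an electronic energy at B3LYP-D3(BJ)/def2-SVP in the gas phase of 14.8 kcal/mol above the minimum at the reactant end of the path, with 2.75 Å for C4-C6 (bond order 0.03), 1.48 Å for O5-C8 (0.87). Where does the transition state lie? The transition state comes at 42% of the stretch of the path in which the bonds change. Is that place early, central or late? Early or late is judged here by the bond orders: on average the two forming and breaking bonds have come 45% of their way at the transition state (early under 40%, late over 60%), which makes it central; the place on the way, in per cent of the stretch, is a second measure. This saddle point defines a 28.4 kcal/mol barrier at B3LYP-D3(BJ)/def2-SVP in the gas phase, in electronic energy, above the minimum at the reactant end of the path. Beside it stands a 34.8 kcal/mol barrier at ωB97M-V/def2-TZVP//B3LYP-D3(BJ)/def2-SVP in the gas phase, in electronic energy, above the minimum at the reactant end of the path. At the transition state the reacting atoms form a ring of six atoms, in the boat form. Which of the two bonds has come further there? O5-C8 is further along than C4-C6 at the transition state. Do the two bonds change together or one after the other? Along the path O5-C8 changes before C4-C6. In terms of the stretch, O5-C8 is half changed at 34% of the stretch of the path in which the bonds change, and C4-C6 is half changed at 59% of that stretch. Along the path the bonds change in one stage.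

The bonds C4-C6 and O5-C8 are the ones to read again. The point at 96% of the stretch of the path in which the bonds change has an electronic energy at B3LYP-D3(BJ)/def2-SVP in the gas phase of 4.4 kcal/mol above the minimum at the reactant end of the path, with 1.74 Å for C4-C6 (bond order 0.86), 2.49 Å for O5-C8 (0.03). The path goes on beyond the point at 96% of that stretch: the energy there is still 18.7 kcal/mol above the minimum at the product end of the path. The step has a reaction energy of -14.3 kcal/mol at B3LYP-D3(BJ)/def2-SVP in the gas phase, in electronic energy, between the minima at the two ends of the path.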